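The bonds to be made in `COC(=O)[c:3]1oc(=O)[cH:2][cH:7][cH:8]1.OC[C:4]#[CH:1]>>COC(=O)[C@@:3]12OC(=O)[C@@H:2]([CH:7]=[CH:8]1)[CH:1]=[C:4]2CO` are C2-C1 and C3-C4, each joining two carbon atoms, and the drawing shows no bond that is lost outright. Four other bonds change their order instead: C7-C8, C2-C7, C8-C3 and C1-C4.

The step drawn here, read from left to right, is a Diels-Alder reaction of a 2-pyrone with an alkyne.

The pyrone is a six-membered ring built from C3, C8, C7, C2, a carbonyl carbon and a ring oxygen. Its diene runs along the chain C3, C8, C7, C2, with C3 and C2 as the two termini. The ring oxygen links C3 to the carbonyl carbon, and that carbonyl carbon is bonded to C2. The partner is propargyl alcohol, a terminal alkyne in which C1 is the outer alkyne carbon and C4 the inner one.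

The reacting atoms carry different groups. C3 bears the methyl ester group and has the ring oxygen as a direct neighbour. C2 bears a hydrogen and has the ring carbonyl group as a direct neighbour. C7 and C8, the two inner diene atoms, each bear a hydrogen. On the alkyne, C1 bears a hydrogen and C4 bears the hydroxymethyl group.

The atoms pair off as follows: C2 binds C1, and C3 binds C4. The carbon bearing the ester group thus becomes bonded to the carbon bearing the hydroxymethyl group. In the same step C7-C8 rises to a double bond, while C2-C7 drops to a single bond and C8-C3 drops to a single bond. C1-C4 goes from a triple to a double bond.

The product is a bicyclic lactone with C2 and C3 as its bridgeheads. Three bridges of two atoms each connect them: the ring oxygen with the carbonyl carbon, C7 with C8, and C1 with C4. C3 now carries four groups other than hydrogen: the ester group, the ring oxygen, C8 and C4. C2 keeps its hydrogen. The ring oxygen and the carbonyl carbon both remain in the product.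

At B3LYP-D3(BJ)/def2-SVP in the gas phase: electronic energies, counted from the complex of the two partners; a bond's progress is the share made of its change in Wiberg bond order between the path's two ends. 27.0 kcal/mol up to the saddle point, -24.8 kcal/mol from end to end of the path. At the saddle point C2-C1 measures 2.14 Å (bond order 0.38) and C3-C4 measures 2.32 Å (bond order 0.29). On the mean the two forming bonds have come 34% of their way at the saddle point; the 234 steps of its class computed alike show a median of 33%, eight of ten between 31% and 35%: this step lies at the upper edge of that span, within a point of its end. These steps split at their median reaction energy, -32.0 kcal/mol: the more downhill half has its saddle points at a median of 32%, the other half at 34%: in this class the bonds have come less far at the saddle points of the more downhill steps; this step is of the less downhill half. Its class beside two others computed alike, in the order of their median reaction energies; each gives that median and the median of how far the bonds have come at the saddle points: 286 steps of the kind a [4+2] cycloaddition of an alpha-oxoketene with an alkyne to a 4H-pyran-4-one: -58.4 kcal/mol, 24%; this step's own class, 234 steps: -32.0 kcal/mol, 33%; 60 steps of the kind a four-centre elimination of a hydrogen halide: +14.1 kcal/mol, 50%. On a next step of this step's class allow for 2 points to either side of the class's median: eight of ten or more of its steps lie within that; less far the more downhill that next step is.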